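The bonds that have to be made and broken are read by their atom labels from the reaction `C[CH2:2][O:4][C:1](C)(O)[NH:8]O>>C[C:1](O)=[O:4].C[CH2:2][NH:8]O`. The bonds that change in this step: a carbon-nitrogen bond forms, a carbon-nitrogen bond breaks, a carbon-oxygen bond breaks and a carbon-oxygen single bond becomes a double bond; the members of its class, steps that start from one molecule, drawn from two public data sets and recomputed here, share this pattern. For the class it counts which bonds change and which of them share an atom, nothing else in the molecule; no member has more than 10 non-hydrogen atoms. The reactant `C[CH2:2][O:4][C:1](C)(O)[NH:8]O` is a single open-chain molecule built on C1, a saturated carbon with four different substituents: a methyl group, a hydroxyl group, the oxygen O4 and the nitrogen N8. O4 links C1 to C2, the methylene carbon of an ethyl group, and C2 bears a methyl group and two hydrogens. N8 bears one hydrogen and a hydroxyl group. Two bonds break, C2-O4 and N8-C1, and one forms, C2-N8, joining the methylene carbon to the nitrogen. C1-O4 rises to a double bond. At the saddle point the reacting atoms C2, O4, C1 and N8 form a ring of four atoms. The step gives two molecules. In acetic acid, `C[C:1](=[O:4])O`, C1 now bears a methyl group, a hydroxyl group and the doubly bonded O4. In ethylhydroxylamine, `C[CH2:2][NH:8]O`, N8 now bears the ethyl group through C2. The two barriers are taken from the minimum at the reactant end of the path; one level serves throughout, B3LYP-D3(BJ)/def2-SVP in the gas phase, for geometries and harmonic frequencies too; in this class one molecule passes through the saddle point. A barrier with zero-point energy is the electronic barrier plus the change in the energy that vibrations retain at absolute zero. With zero-point energy the barrier of this step reads 54.6 kcal/mol, in electronic energy 56.5 kcal/mol: they differ by the correction, -1.9 kcal/mol. 123 of this class's steps give a median correction of -1.9 kcal/mol; their middle four fifths span -2.9 kcal/mol to -1.2 kcal/mol; the step told here lies inside that range. The rule to carry over: electronic barrier less 1.9 kcal/mol gives the barrier with zero-point energy, within 1.0 kcal/mol for at least four in five counted steps. Here: 56.5 kcal/mol less 1.9 kcal/mol leaves 54.6 kcal/mol, against 54.6 kcal/mol computed: 0.0 kcal/mol apart, inside the margin.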